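The bonds to be made and broken in this step are read from the labels of `C[C@H]1C[C@H:9]1[CH:6]=O>>C[C@H]1C[C:9]1=[C:6]=O.[H][H]`: H9-H6 forms, C9-H9 and C6-H6 break, and C9-C6 rises to a double bond. By its class are meant the steps of two public data sets, computed anew, that share its pattern of bonds formed, broken and changed in order between the same elements. The reactant, `C[C@H]1C[C@H:9]1[CH:6]=O`, is an aldehyde on a cyclopropane ring. That ring has three carbon atoms: C9, a methylene carbon, and a carbon bearing a methyl group and one hydrogen. C9 carries H9 and the formyl carbon C6, and C6 carries a doubly bonded oxygen and H6. The two hydrogens that have to leave stand on directly bonded carbons, one on the ring and one on the formyl group, and each is the sole hydrogen on its carbon. The methylene carbon, the methyl-bearing carbon and the oxygen stand outside the list of bonds that change. At the saddle point the reacting atoms C9, C6, H6 and H9 form a ring of four atoms. The products are `C[C@H]1C[C:9]1=[C:6]=O` and `[H][H]`. New in the first is the double bond from the ring carbon C9 to C6, which makes a ketene on the intact ring of three carbons: C9 now bears no hydrogen, and C6 bears nothing beyond C9 and the oxygen. New in the second is the bond between the two departing hydrogens, which leave as one molecule of dihydrogen. On geometries from B3LYP-D3(BJ)/def2-SVP throughout: electronic energies in the gas phase, with barriers from the minimum at the reactant end of the path. -1.2 kcal/mol: by so much this step's barrier moves from M06-2X/def2-TZVP, 94.9 kcal/mol, to ωB97M-V/def2-TZVP, 93.7 kcal/mol. Of its class 89 steps are computed alike: for them that move has a median of -0.5 kcal/mol, and eight of ten lie between -2.1 kcal/mol and +0.2 kcal/mol: this step lies inside that span. A small median move, -0.5 kcal/mol: what counts on a next step of this class computed alike is the allowance, 1.6 kcal/mol around the barrier at M06-2X/def2-TZVP with the median added: it held in eight of ten or more of these steps. On this step itself 94.9 kcal/mol with the median added gives 94.4 kcal/mol, 0.7 kcal/mol from the 93.7 kcal/mol at ωB97M-V/def2-TZVP: within that allowance; taken as it is, the barrier at M06-2X/def2-TZVP misses that at ωB97M-V/def2-TZVP by 1.2 kcal/mol; this step is one of the 89 steps counted.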